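`C[BH-:4](C)[N+:9](c1cccc(Cl)c1)=[CH2:1]>>C[B:4](C)[N:9](c1cccc(Cl)c1)[CH3:1]`

`CC(C)C[N+:9]([BH-:4](C)C)=[CH2:1]>>CC(C)C[N:9]([B:4](C)C)[CH3:1]`

The pair shown is made of two reactions of a single class: from left to right as drawn, a hydride shift from boron to carbon in the Lewis adduct of a borane and an imine each time.

The single change between the two structures is the group on N9: the 3-chlorophenyl member has a ring of six carbons there, with chlorine meta to N9, and the isobutyl member has a branched chain of four carbons, joined through its methylene end. On the left-hand side of each reaction stands one molecule. In it, B4 carries two methyl groups and the hydrogen H4 and is bonded to N9, while N9 is joined to the methylene carbon C1 by a double bond; B4 has the formal negative charge and N9 the formal positive one. On the right-hand side stands one molecule with neither formal charge, and C1 is now a methyl carbon on N9. In both members, H4-C1 forms, B4-H4 breaks, and C1-N9 drops to a single bond. The changed group stands directly on N9 on both sides of each reaction. N9 is an atom whose bonds change, and it is the atom that links C1 and B4.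

Reaction energies are ranked with their signs, the more negative being the lower, and not ranked at 1.0 kcal/mol or less apart; structures are not part of the comparison: reactants and products are the gas-phase ones in both media; the reaction energies compared are electronic ones, from the single level B3LYP-D3(BJ)/def2-SVP; a reaction energy is, for both members, the difference between the reactant and the product, each at its lowest located minimum, left-hand side subtracted from right-hand side.

In the gas phase the reaction energy of the 3-chlorophenyl member is -37.9 kcal/mol and that of the isobutyl member -35.1 kcal/mol; the two differ by 2.8 kcal/mol, with the 3-chlorophenyl member the lower.

The 3-chlorophenyl member's reaction energy in a conductor-like polarizable continuum model of toluene amounts to -35.6 kcal/mol, the isobutyl member's to -32.3 kcal/mol: the 3-chlorophenyl member is lower in reaction energy by 3.3 kcal/mol.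

The difference, the isobutyl member's reaction energy less the 3-chlorophenyl member's, is what a formal exchange would cost or give: the isobutyl member's reaction forwards together with the 3-chlorophenyl member's backwards.

As the medium changes, the 3-chlorophenyl member's reaction energy shifts by +2.3 kcal/mol, the isobutyl member's by +2.8 kcal/mol; with its sign, the difference is +2.8 kcal/mol before and +3.3 kcal/mol after the change, 0.5 kcal/mol apart.

The count for this class covers 115 pairs built from 80 reactions: one reaction energy shifts by 3.0 kcal/mol and a pair's difference by 0.4 kcal/mol (median sizes); in eight pairs out of ten the difference changes by 0.6 kcal/mol at most; ranking is possible in the gas phase for 79 pairs: in the conductor-like model of toluene the ranking comes out the same in 72, opposite in none, too close to call in 7; this pair was itself counted.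

If the pair is a new one of this class, estimate the difference in the conductor-like model of toluene by the one in the gas phase; eight times out of ten the two lie within 0.6 kcal/mol; in 72 of the 79 ranked pairs the lower member stays the same; the 0.4 kcal/mol of a difference compares with 3.0 kcal/mol for a reaction energy on its own: at least double; agreement between the two settings is counted; the accuracy of the continuum model is a separate matter.

For this pair the rule is off by 0.5 kcal/mol, a miss within the 0.6 kcal/mol that covers eight pairs in ten; in the gas phase as in the conductor-like model of toluene, the lower reaction energy belongs to the 3-chlorophenyl member.

How often such an estimate holds was counted on some computed cases of the class; for further cases it may hold less often.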